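What did the forecaster have to go on? Only the drawn structures, the list of bonds that change, and the method to be used; no number of any kind. The reactant is `C/[C:4](N)=[N:2]\[C:8](C)(N)[NH:9]C` and the product is `C[C:4](N)(/[N:2]=[C:8](/C)N)[NH:9]C`.

What do the drawings show? In the reactant C4 is doubly bonded to N2 and bears a methyl group and an amino group. C8 has four single bonds: to N2, to a methyl group, to an amino group and to N9, the nitrogen of the methylamino group. Between reactant and product N9-C4 forms and C8-N9 breaks. In the product C4 is the carbon with four single bonds, and the double bond to N2 stands at C8. The reacting atoms C4, N2, C8 and N9 make up a ring of four atoms at the saddle point.

Where would the transition state lie between the two sides? The forecaster reasoned that reactant and product are almost the same molecule seen from either side. It reasoned that the transition state should therefore be central, with the forming and the breaking bond roughly equal in length.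

How long should these two bonds be? The forecaster pictured the lone pair of N9 engaging C4 while the bond to C8 stretches. Both partial bonds were expected to be stretched beyond a normal single bond, and they should remain clearly bonding.

How high should the barrier be? The forecaster argued that the lone pair on the migrating nitrogen would make the shift cheaper than that of an alkyl group. It thought that the amino groups on both carbons would stabilise the positive charge building up on the carbon that gives up N9. Against this, the forecaster reasoned that a four-membered cyclic transition state costs energy and that the double bond would have to be partly broken.

What does the saddle point look like? The calculation gives 1.66 Å for N9-C4 and 1.60 Å for C8-N9 at the transition state. For the electronic picture, the charges are IAO charges and the bond orders are of Wiberg's kind, in the IAO basis, at B3LYP-D3(BJ)/def2-SVP on the data set's geometries. The two bonds to N9 show a bond order of 0.71 for N9-C4 at the transition state and a bond order of 0.79 for C8-N9. The two bonds to N2 show a bond order of 1.11 for C4-N2 and a bond order of 1.10 for C8-N2. On how far each has changed: N9-C4 has made 72% of its change in bond order, and C8-N9 has made 19% of its change in bond order. As a mean, on average the two forming and breaking bonds stand at 46% of their change in bond order.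

What about the energies? As a convention, what follows is electronic energy at B3LYP-D3/TZVP in the gas phase wherever nothing else is named, with each barrier counted from the reactant as the data set optimised it on its own. The energies are the RGD1 data set's own, at B3LYP-D3/TZVP; the set assigned the saddle point to this reaction with a trained classifier and reports no path followed from it at a DFT level; bond orders and charges are ours, at B3LYP-D3(BJ)/def2-SVP on the data set's geometries. The calculation gives a barrier in electronic energy at B3LYP-D3/TZVP in the gas phase (above the reactant as the data set optimised it on its own) that comes to 47.3 kcal/mol. Between the two sides it gives a -5.4 kcal/mol reaction energy in electronic energy at B3LYP-D3/TZVP in the gas phase (between the molecules of the two sides, each as the data set optimised it on its own). For the back reaction it gives a reverse barrier of 52.6 kcal/mol in electronic energy at B3LYP-D3/TZVP in the gas phase (above the product as the data set optimised it on its own).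

What became of each item? On the position of the transition state: the blind forecast that the transition state would be central holds: the transition state is central. On the forming bond: the blind forecast of 2.00 Å for N9-C4 at the transition state came out 0.34 Å too long. On the breaking bond: the forecast of 2.00 Å for C8-N9 came out 0.40 Å too long. On the barrier: the blind forecast of 38.0 kcal/mol for the barrier in electronic energy at B3LYP-D3/TZVP in the gas phase (above the reactant as the data set optimised it on its own) came out 9.3 kcal/mol too low.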